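Let us start with what the forecaster could see and what stayed hidden. It had the two drawn molecules, the list of bonds that change, and the method; it had no energy, no length and no bond order from the calculation. To fix names on the board: partner A is `[CH2-:1]/[N+:8](C)=[CH:7]\CC`, which bears C1, C7 and N8, and partner B is `C[C:5]#[C:9]Br`, which bears C5 and C9. In partner A the nitrogen N8 carries the formal positive charge and sits between two carbons, the methylene end C1 with the formal negative charge and C7 with its ethyl group. In partner B the triple bond joins C5, which bears a methyl group, to C9, which bears bromine. In the product C7-C5 forms and C1-C9 forms, so a five-membered ring with one nitrogen closes.

Now the reasoning from the structures alone. The forecaster reasoned that the alkyne carries no carbonyl group or similar acceptor, so that the ylide would have to supply the push through its high filled orbital. It expected a reaction that is reachable and yet should not be fast, and it guessed its barrier on those lines. On the two ends, the forecaster thought that the unsubstituted, formally negative C1 should be the more nucleophilic terminus. It reasoned that bromine should make C9 the better acceptor by its inductive pull, while the methyl group on C5 was thought to donate weakly. The forecaster concluded that C1-C9 should be the shorter of the two contacts at the saddle point and that C7-C5 should be longer. Finally, the forecaster argued that two new sigma bonds would be bought for one pi bond and the delocalisation of the ylide, so that the reaction should be strongly exothermic and its transition state should come early.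

We turn to the optimised saddle point, where the reacting atoms form a ring of five atoms. Along the ethyl-bearing side we find C7-C5 at 2.68 Å at the transition state. The forecast of 2.40 Å for C7-C5 is 0.28 Å shorter than the calculated value. On the methylene side the geometry has C1-C9 at 2.55 Å. For that contact, the forecast of 2.20 Å for C1-C9 is 0.35 Å shorter than the calculated value.

How far have the bonds come at this point? A word on definitions: by bond order is meant the Wiberg bond order in the IAO basis, by charge the IAO charge, at B3LYP-D3(BJ)/def2-SVP. In these terms, C7-C5 stands at 14% of its change in bond order at the transition state, and C1-C9 stands at 17% of its change in bond order. On the position of the saddle point along the path, the blind forecast that the transition state would be early holds: this is an early transition state.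

That leaves the height of the climb. As a convention for the board, energies are given in electronic energy at ωB97M-V/def2-TZVP//B3LYP-D3(BJ)/def2-SVP in the gas phase, unless something else is named, and a barrier is counted from the separated molecules. The calculation gives a barrier of 2.2 kcal/mol in electronic energy above the separated molecules at ωB97M-V/def2-TZVP//B3LYP-D3(BJ)/def2-SVP in the gas phase. Set against this number, the blind forecast of 16.0 kcal/mol for the barrier in electronic energy above the separated molecules at ωB97M-V/def2-TZVP//B3LYP-D3(BJ)/def2-SVP in the gas phase lies 13.8 kcal/mol over the calculated value.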